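How close can a forecast made from the structures alone come to the calculation for this step?

Start with what the forecaster could see: the structures, the bonds that change, the level, the medium and what was asked, but no number of the calculation. The reaction as drawn is `COC(=O)[C:3]#[N+:5][N-:4]C.CC[C:1](C)=[CH2:2]>>CC[C@:1]1(C)[C:3](C(=O)OC)=[N:5][N:4](C)[CH2:2]1`. The step drawn here, read from left to right, is a 1,3-dipolar cycloaddition of a nitrile imine to an alkene. Partner A is `C[N-:4][N+:5]#[C:3]C(=O)OC`, which bears C3, N4 and N5, and partner B is `[CH2:2]=[C:1](C)CC`, which bears C1 and C2. Read the drawing atom by atom. C3 bears the ester group and N4 bears a methyl group. C1 bears a methyl and an ethyl group, and C2 is a methylene end. Two bonds form, C3-C1 and N4-C2, and a ring of five atoms closes. C1-C2 drops to a single bond, and C3-N5 goes from a triple bond in partner A to a double bond in the product.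

Now follow the forecaster from there. The forecaster reasoned that joining C3 to C1 should be costly, since C1 would become a quaternary centre and C3 would sit beside the ester group. It reasoned that the ester should make C3 the electrophilic end and that alkyl substitution should make C2 the richer alkene carbon, so the natural pairing would be C3 with C2. The forecaster expected a barrier above that of a simple addition of this kind, with both factors against the path. The forecaster reasoned that the alkyl groups on C1 would push C3 away, so C3-C1 should be the longer contact and N4-C2 should be the more advanced one. It pictured both distances as well above product bond lengths, so the transition state should be central, midway between reactants and product.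

Now to the calculation, beginning with the shape of the path: the path has a single stage. The transition state on this path has a single imaginary frequency of 314i cm-1. C3-C1 makes up 61% of the stretching of the two forming bonds in the imaginary mode, and N4-C2 makes up 39% of the stretching of the two forming bonds in the imaginary mode.

The new carbon-carbon bond shows a C3-C1 distance of 1.53 Å at the product end of the path and a C3-C1 distance of 2.35 Å at the transition state. The forecast of 2.40 Å for C3-C1 came out 0.05 Å too long, which counts as a hit. The new bond to nitrogen shows an N4-C2 distance of 1.46 Å at the product end of the path and an N4-C2 distance of 2.42 Å at the transition state. The forecast of 2.20 Å for N4-C2 came out 0.22 Å too short. The guess that C3-C1 would be the longer contact does not hold: at the transition state it is the shorter one.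

Next come the bonds themselves. By bond order is meant the Wiberg bond order in the IAO basis, by charge the IAO charge, at B3LYP-D3(BJ)/def2-SVP. The bond order of C3-C1 at the transition state, 0.24, and that of N4-C2, 0.21, are about the same. The optimised structure has a synchronicity of 0.92 at the transition state. The bonds already present in the partners show a C3-N5 bond order of 1.97 at the transition state, a C1-C2 bond order of 1.66 and an N4-N5 bond order of 1.52. C3-C1 stands at 25% of its change in bond order, and N4-C2 stands at 21% of its change in bond order. On average the two forming bonds stand at 23% of their change in bond order. The blind forecast that the transition state would be central does not hold: this is an early transition state.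

That leaves the energy of the step. Energies are given in free energy (low modes after Grimme, 1 M) at M06-2X/def2-TZVP//B3LYP-D3(BJ)/def2-SVP in the gas phase and a barrier is counted from the complex of the two partners, unless something else is named. Between the frontier orbitals of the two partners, the gap from the HOMO of partner B to the LUMO of partner A at B3LYP-D3(BJ)/def2-SVP, 5.4 eV, is smaller than the gap from the HOMO of partner A to the LUMO of partner B at B3LYP-D3(BJ)/def2-SVP, 7.0 eV. Distorting the partners has a price, and the electronic distortion energy of partner A at B3LYP-D3(BJ)/def2-SVP in the gas phase, 14.1 kcal/mol, is larger than that of partner B, 5.4 kcal/mol. The balance runs this way: the 14.1 kcal/mol of electronic energy to distort partner A, the 5.4 kcal/mol of electronic energy to distort partner B and the electronic interaction energy of -14.4 kcal/mol between them add up to the barrier of 5.1 kcal/mol in electronic energy above the separated molecules at B3LYP-D3(BJ)/def2-SVP in the gas phase. Across the whole path the calculation gives a -56.8 kcal/mol reaction energy at M06-2X/def2-TZVP//B3LYP-D3(BJ)/def2-SVP in the gas phase, in free energy (low modes after Grimme, 1 M), between the minima at the two ends of the path. The step has to pass a 17.6 kcal/mol barrier at M06-2X/def2-TZVP//B3LYP-D3(BJ)/def2-SVP in the gas phase, in free energy (low modes after Grimme, 1 M), above the complex of the two partners. The blind forecast of 18.0 kcal/mol for the barrier in free energy (low modes after Grimme, 1 M) above the complex of the two partners at M06-2X/def2-TZVP//B3LYP-D3(BJ)/def2-SVP in the gas phase came out 0.4 kcal/mol too high, which counts as a hit.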